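What could the forecaster see, and what could it not? It had the structures, the bonds that were to change, the level of theory, the medium and the question asked. It had no number of the calculation: no energy, no distance, no bond order. The reaction as drawn is `CCC(=O)c1cccc([C:6]#[N+:3][S-:9])c1.Br[C:1]#[CH:4]>>CCC(=O)c1cccc(-[c:6]2[n:3][s:9][cH:4][c:1]2Br)c1`. The step drawn here, read from left to right, is a 1,3-dipolar cycloaddition of a nitrile sulfide to an alkyne. Partner A is `CCC(=O)c1cccc([C:6]#[N+:3][S-:9])c1`, which bears N3, C6 and S9, and partner B is `[CH:4]#[C:1]Br`, which bears C1 and C4.

What can be read from the drawing? In partner A, N3 stands between C6 and S9, and C6 carries a benzene ring with a propanoyl group in the meta position. In partner B, C1 and C4 share a triple bond, with bromine on C1 and hydrogen on C4. Two bonds form, C6-C1 and S9-C4. The product as drawn has a five-membered ring of three carbons, one nitrogen and one sulfur.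

Three things then have to be known. How high is the barrier, how long are the two new bonds at the transition state, and where on the path does that state stand?

The forecaster reasoned that partner A was a reactive dipole without strong stabilisation. It judged partner B open to attack, and it expected a low barrier above the complex of the two partners. The forecaster reasoned that sulfur was the larger atom with the more diffuse orbitals. It expected S9-C4 to stay at a longer distance than C6-C1 at the transition state. It pictured C6-C1 as long but clearly forming. The forecaster reasoned that the step would be strongly exothermic and that the dipole was reactive, so it expected an early transition state. It expected both forming bonds to be still long there.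

Each of these can now be put to the calculation. What does each new bond measure once it is finished? The path ends with a C6-C1 distance of 1.45 Å at the product end of the path and an S9-C4 distance of 1.72 Å. And how long are the two at the saddle point? The optimised structure has a C6-C1 distance of 2.40 Å at the transition state. The forecast of 2.25 Å for C6-C1 is 0.15 Å shorter than the calculated value and counts as a hit. At the sulfur end the same structure has an S9-C4 distance of 2.67 Å. The forecast of 2.55 Å for S9-C4 is 0.12 Å shorter than the calculated value and counts as a hit.

A distance alone leaves open how far the bonding has come, and a second measure is needed. The charges are IAO charges and the bond orders are of Wiberg's kind, in the IAO basis, at B3LYP-D3(BJ)/def2-SVP. The optimised structure carries a C6-C1 bond order of 0.20 at the transition state and an S9-C4 bond order of 0.25. What of the bonds that must give way? C6-N3 and C1-C4 are drawn as triple bonds in the partners. In the calculation the transition state holds a C6-N3 bond order of 2.19 and a C1-C4 bond order of 2.59. How do the forming bonds stand on a common scale? C6-C1 stands at 17% of its change in bond order, and S9-C4 stands at 20% of its change in bond order. The two forming bonds have made 18% of their change in bond order on average. At the transition state, S9-C4 and C6-C1 are about equally far along, and the structure has a synchronicity of 0.91 at the transition state. Along the path the bonds change in one stage. The blind forecast that the transition state would be early holds: the transition state is early.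

What happens to the charges at the two ends of the dipole? For the sulfur end the calculation has S9 with a charge of -0.09 e at the reactant end of the path and S9 with a charge of 0.06 e at the transition state. For the carbon end it has C6 with a charge of 0.12 e at the reactant end of the path and C6 with a charge of 0.12 e at the transition state.

That leaves the energy, and an energy means nothing until its terms are stated. Unless something else is named, an energy here is an electronic energy at ωB97M-V/def2-TZVP on geometries from B3LYP-D3(BJ)/def2-SVP in the gas phase, and a barrier is counted from the complex of the two partners. How much does the whole step release? Between its two ends the calculation places a reaction energy in electronic energy between the minima at the two ends of the path at ωB97M-V/def2-TZVP//B3LYP-D3(BJ)/def2-SVP in the gas phase that comes to -84.8 kcal/mol.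

What does it cost to distort each partner into its form at the transition state? For partner A the calculation has an electronic distortion energy of partner A of 13.4 kcal/mol at B3LYP-D3(BJ)/def2-SVP in the gas phase. For partner B it has an electronic distortion energy of partner B of 10.6 kcal/mol at B3LYP-D3(BJ)/def2-SVP in the gas phase. The electronic distortion energy of partner B at B3LYP-D3(BJ)/def2-SVP in the gas phase, 10.6 kcal/mol, is smaller than that of partner A, 13.4 kcal/mol. Against these costs stands an electronic interaction energy of -14.9 kcal/mol between the two distorted partners at the transition state at B3LYP-D3(BJ)/def2-SVP in the gas phase. The 13.4 kcal/mol of electronic energy to distort partner A, the 10.6 kcal/mol of electronic energy to distort partner B and the electronic interaction energy of -14.9 kcal/mol between them add up to the barrier of 9.1 kcal/mol in electronic energy above the separated molecules at B3LYP-D3(BJ)/def2-SVP in the gas phase.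

One height remains, the one counted from the complex. The answer for this step is a 17.3 kcal/mol barrier in electronic energy above the complex of the two partners at ωB97M-V/def2-TZVP//B3LYP-D3(BJ)/def2-SVP in the gas phase. The blind forecast of 11.0 kcal/mol for the barrier in electronic energy above the complex of the two partners at ωB97M-V/def2-TZVP//B3LYP-D3(BJ)/def2-SVP in the gas phase lies 6.3 kcal/mol under the calculated value.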